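`[Au+:3]<-1(<-[C:1](c2c([OH:5])c(Nn3cccc3)ccc2)#[C:4]1C)<-[C:2]1N(c2c(cccc2C(C)C)C(C)C)C=CN1c1c(cccc1C(C)C)C(C)C`

Start with what stays put, given your question about what the gold does: Au3 keeps C2 on both sides of the step, C4 keeps its methyl, and the benzene ring keeps its pyrrolylamino group. Here is the step: `[Au+:3]<-1(<-[C:1](c2c([OH:5])c(Nn3cccc3)ccc2)#[C:4]1C)<-[C:2]1N(c2c(cccc2C(C)C)C(C)C)C=CN1c1c(cccc1C(C)C)C(C)C>>[Au:3](<-[C:2]1N(c2c(C(C)C)cccc2C(C)C)C=CN1c1c(cccc1C(C)C)C(C)C)[c:1]1c2c(c(Nn3cccc3)ccc2)[oH+:5][c:4]1C`. What happens here is the attack of an ortho heteroatom on an aryl alkyne bound to gold. The ligands of Au3 at the start include a bis(diisopropylphenyl) imidazolylidene carbene. OrbMol v2 (a neural network potential) gave energies and structures. At the start Au3 also holds the alkyne C1-C4 side-on, C1 sits on the benzene ring, and O5 is a hydroxyl on the neighbouring ring carbon. At the end Au3 holds C1 alone, and O5 and C4 belong to a new five-membered ring fused to the benzene ring, with O5 still carrying its hydrogen. As drawn, C4-O5 forms, and Au3-C4 breaks. The complex holds a single positive charge in all, and the counterion was left out. This is one step of the cycle, from a complex treated as already formed. The drawing leaves three questions open. Does Au3 let go of C4 before O5 has arrived? Au3-C4 is 2.24 Å before the step, 2.95 Å in the transition structure and 3.05 Å after the step. C4-O5 runs from 1.89 Å at the transition state to 1.52 Å after the step. What does Au3 do with C1 meanwhile? Au3-C1 moves from 2.21 Å before the step to 2.07 Å in the transition state and to 2.04 Å after the step, and the angle C2-Au3-C1 goes from 174° in the transition state to 175° after the step. And what becomes of the alkyne itself? Before the step C1-C4 is 1.23 Å, at the transition state 1.28 Å, after the step 1.32 Å, and before the step the angle Au3-C1-C4 is 75°, at the transition state 122°, after the step 129°. Now for the energies. OrbMol v2 approximates ωB97M-V/def2-TZVPD; a small network taught at that level on like steps corrected its electronic energies. Zero-point energy is left out of the electronic energies. Energies are gas-phase electronic energy, counted from the starting minimum, if nothing else is said. The first minimum faces an activation barrier of 16.5 kcal/mol in electronic energy. The barrier belongs to one starting conformer. The second minimum sits 12.6 kcal/mol above the first in electronic energy, and the second minimum has a return barrier of 3.9 kcal/mol in electronic energy. The step also carries a free energy barrier of 18.3 kcal/mol at 298 K and one atmosphere (low modes after Grimme), and the free energy of the step at 298 K comes to 15.6 kcal/mol. Thermal terms were taken from the uncorrected potential.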